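`COC(OC)[n:9]1[n:1][c:2](-c2ccccc2)[o:3][c:4]1=O`

The bonds to look at are C2-O3, N9-C4, C2-N1, C4-O3 and N1-N9, in the reaction `COC(OC)[n:9]1[n:1][c:2](-c2ccccc2)[o:3][c:4]1=O>>COC(OC)[N-:9][N+:1]#[C:2]c1ccccc1.O=[C:4]=[O:3]`. The step drawn here, read from left to right, is a loss of carbon dioxide from a 1,3,4-oxadiazol-2(3H)-one to a nitrile imine.

What is the starting molecule? It is a single neutral molecule built on a five-membered ring, with the atoms N9, N1, C2, O3 and C4 in that order and a bond from C4 back to N9 closing the ring. No atom bears a formal charge. C4 lies between the ring oxygen O3 and N9, and it carries a carbonyl oxygen outside the ring. C2 lies between N1 and O3, and it carries a phenyl group. N1 bears no substituent. N9 carries a dimethoxymethyl group: one carbon with a hydrogen and two methoxy groups.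

Which bonds are lost? C2-O3 breaks, and N9-C4 breaks. These are two ring bonds, and losing both opens the ring into two fragments: the chain of N9, N1 and C2, and the unit of C4 and O3 with the carbonyl oxygen. No bond joins two atoms that are unbonded in the reactant.

Which of the remaining bonds change? C4-O3 rises to a double bond. C2-N1 rises to a triple bond. N1-N9 is drawn as a single bond on both sides of the arrow.

What is new in the products? One product is carbon dioxide, a separate molecule in which C4 bears two double bonds to oxygen. The other is an open chain: C2 bears the phenyl group and the triple bond to N1, N1 has a formal positive charge, and N9 has a formal negative charge and keeps the dimethoxymethyl group.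

Counted from the reactant at its lowest located minimum; in this class one molecule passes through the saddle point; all at B3LYP-D3(BJ)/def2-SVP in the gas phase, the geometries and harmonic frequencies too. Vibrations keep half a quantum each even at absolute zero: the zero-point energy; its change on the way to the saddle point goes into the barrier. In electronic energy 52.1 kcal/mol, with zero-point energy 49.1 kcal/mol: this reaction's correction comes to -3.0 kcal/mol. Four in five of 83 counted reactions of the class show a correction from -3.6 kcal/mol to -3.0 kcal/mol, median -3.3 kcal/mol. Among these reactions a correction of -3.3 kcal/mol brought the electronic barrier to the one with zero-point energy, within a margin of 0.3 kcal/mol, in at least four cases in five. 52.1 kcal/mol less 3.3 kcal/mol leaves 48.8 kcal/mol; computed: 49.1 kcal/mol; the gap, 0.3 kcal/mol, lies inside the margin.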